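In `CO[C:4](=[O:6])[CH-:5][N+:7]#[C:2]C(F)F>>CO[c:4]1[o:6][c:2](C(F)F)[n:7][cH:5]1` the one new bond to make is C2-O6, and no bond is drawn as breaking. Reading the left side: this is a methyl ester whose carbonyl carbon is C4 and whose carbonyl oxygen is O6. C4 is bonded to C5, which holds one hydrogen and the formal minus charge. C5 is bonded to N7, which holds the formal plus charge, and N7 is triply bonded to C2, which carries the difluoromethyl group. With O6 bonded to C2, the chain of C2, N7, C5, C4 and O6 closes on itself. The product is neutral and has a five-membered ring. Drawn with localised bonds, C4-O6 drops to a single bond, C5-C4 rises to a double bond, and C2-N7 goes from triple to double.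

The step drawn here, read from left to right, is a ring closure of a C-acyl nitrile ylide to an oxazole.

The saddle point and the minima on both sides come from one optimisation at B3LYP-D3(BJ)/def2-SVP, and every other level here is a single point on those structures. Open questions: how high is the barrier of this step, how far does that number differ from level to level, and what does the reaction energy look like across the same levels?

The setting, unless another is named: electronic energy, B3LYP-D3(BJ)/def2-SVP, the gas phase, with a barrier measured from the reactant at its lowest located minimum. For the level of the optimisation, the calculation finds a barrier of 8.6 kcal/mol above the reactant at its lowest located minimum, in electronic energy at B3LYP-D3(BJ)/def2-SVP in the gas phase. The first single point on these structures gives a barrier of 9.7 kcal/mol above the reactant at its lowest located minimum, in electronic energy at B3LYP/def2-SVP//B3LYP-D3(BJ)/def2-SVP in the gas phase. Next in line comes a barrier of 9.4 kcal/mol above the reactant at its lowest located minimum, in electronic energy at M06-2X/6-31G(d)//B3LYP-D3(BJ)/def2-SVP in the gas phase. The third single point gives a barrier of 7.6 kcal/mol above the reactant at its lowest located minimum, in electronic energy at ωB97M-V/def2-TZVP//B3LYP-D3(BJ)/def2-SVP in the gas phase. The fourth, with the same basis set as the third, gives a barrier of 9.6 kcal/mol above the reactant at its lowest located minimum, in electronic energy at ωB97X-D/def2-TZVP//B3LYP-D3(BJ)/def2-SVP in the gas phase.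

Now the energy of the product against the reactant, taking the levels in the same order. The optimisation level has a -24.2 kcal/mol reaction energy between the reactant and the product, each at its lowest located minimum, in electronic energy at B3LYP-D3(BJ)/def2-SVP in the gas phase. The first single point has a -23.6 kcal/mol reaction energy between the reactant and the product, each at its lowest located minimum, in electronic energy at B3LYP/def2-SVP//B3LYP-D3(BJ)/def2-SVP in the gas phase. The second has a -32.7 kcal/mol reaction energy between the reactant and the product, each at its lowest located minimum, in electronic energy at M06-2X/6-31G(d)//B3LYP-D3(BJ)/def2-SVP in the gas phase. The third has a -31.0 kcal/mol reaction energy between the reactant and the product, each at its lowest located minimum, in electronic energy at ωB97M-V/def2-TZVP//B3LYP-D3(BJ)/def2-SVP in the gas phase. The fourth has a -28.9 kcal/mol reaction energy between the reactant and the product, each at its lowest located minimum, in electronic energy at ωB97X-D/def2-TZVP//B3LYP-D3(BJ)/def2-SVP in the gas phase.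

Back to the barrier, for the differences against the level of the geometry, again in the same order. For the first single point, going from B3LYP-D3(BJ)/def2-SVP to B3LYP/def2-SVP//B3LYP-D3(BJ)/def2-SVP, in electronic energy in the gas phase, raises the barrier, counted from the reactant at its lowest located minimum, by 1.1 kcal/mol. For the second, going from B3LYP-D3(BJ)/def2-SVP to M06-2X/6-31G(d)//B3LYP-D3(BJ)/def2-SVP, in electronic energy in the gas phase, moves the barrier, counted from the reactant at its lowest located minimum, by 0.8 kcal/mol: the two values count as about the same. And for the third, going from B3LYP-D3(BJ)/def2-SVP to ωB97M-V/def2-TZVP//B3LYP-D3(BJ)/def2-SVP, in electronic energy in the gas phase, moves the barrier, counted from the reactant at its lowest located minimum, by 1.0 kcal/mol: the two values count as about the same.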